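What sits where, going by the drawing of `C[C@:4]1(C(F)F)[CH2:8][C:3](=O)[O:6]1`: C4 carries a methyl group and a difluoromethyl group, and it is bonded in the ring to C8 and O6. C8, between C4 and C3, is a methylene. C3 is the carbonyl carbon, with a double bond to an oxygen outside the ring, and O6 bridges C3 and C4. Counting around, the drawn ring has four members. The ring bonds are C8-C4, C8-C3, O6-C3 and C4-O6.

Two ways out of this ring are on the table, and each one breaks two of those bonds. Path one is the loss of carbon dioxide: `C[C@:4]1(C(F)F)[CH2:8][C:3](=O)[O:6]1>>C[C:4](C(F)F)=[CH2:8].O=[C:3]=[O:6]`. Here C8-C3 breaks and C4-O6 breaks. C8-C4 rises to a double bond and O6-C3 rises to a double bond, leaving the alkene `C=C(C)C(F)F` and carbon dioxide. Path two is the loss of a ketene: `C[C@:4]1(C(F)F)[CH2:8][C:3](=O)[O:6]1>>C[C:4](C(F)F)=[O:6].O=[C:3]=[CH2:8]`. On this path C8-C4 breaks and O6-C3 breaks. C8-C3 rises to a double bond and C4-O6 rises to a double bond, leaving the ketone `C[C:4](=[O:6])C(F)F` and the ketene `[CH2:8]=[C:3]=O`. Worth keeping straight: on the carbon dioxide path C8 stays on C4 and O6 stays on C3, while on the ketene path C8 stays on C3 and O6 stays on C4.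

From the structures alone, the forecaster expected that the carbon dioxide path would have the lower barrier. The forecaster reasoned that positive character would build up on C4 and that the methyl group would help there. The forecaster thought that carbon dioxide plus the alkene would be a very favourable product pair, and that this would pull the barrier down. The difluoromethyl group was thought to work against this path by its inductive pull on C4. The forecaster argued that the ketene path would have to cleave a carbon-carbon bond with little charge stabilization, and that its products would be far less stable. The forecaster judged that the difluoromethyl group would narrow the gap and leave it open.

Barriers are counted from the reactant at its lowest located minimum; unless something else is named they are given in electronic energy, in the gas phase, at ωB97M-V/def2-TZVP//B3LYP-D3(BJ)/def2-SVP. On the order of the two paths: the blind forecast that the loss of carbon dioxide path would have the lower barrier holds: the barrier in electronic energy above the reactant at its lowest located minimum at ωB97M-V/def2-TZVP//B3LYP-D3(BJ)/def2-SVP in the gas phase on the loss of carbon dioxide path, 43.2 kcal/mol, is lower than that on the loss of a ketene path, 58.3 kcal/mol. The blind forecast of 7.0 kcal/mol for the gap by which the loss of carbon dioxide path would lie below the other, both barriers taken in electronic energy above the reactant at its lowest located minimum at ωB97M-V/def2-TZVP//B3LYP-D3(BJ)/def2-SVP in the gas phase, came out 8.1 kcal/mol too small.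

Next come the transition states; by bond order is meant the Wiberg bond order in the IAO basis, at B3LYP-D3(BJ)/def2-SVP. Starting with the carbon dioxide path, C8-C3 stands at 42% of its change in bond order at the transition state of the loss of carbon dioxide path, and C4-O6 stands at 78% of its change in bond order. At the transition state of the loss of carbon dioxide path, C8-C3 is less advanced than C4-O6. On average the two breaking bonds stand at 60% of their change in bond order at the transition state of the loss of carbon dioxide path.

Turning to the ketene path, where C8-C4 and O6-C3 are the bonds that break, C8-C4 stands at 67% of its change in bond order at the transition state of the loss of a ketene path, and O6-C3 stands at 58% of its change in bond order. On average the two breaking bonds stand at 63% of their change in bond order.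

Now the two paths against each other in energy: the barrier in electronic energy above the reactant at its lowest located minimum at ωB97M-V/def2-TZVP//B3LYP-D3(BJ)/def2-SVP in the gas phase of the loss of carbon dioxide path lies 15.1 kcal/mol below that of the loss of a ketene path. The loss of carbon dioxide path is favoured over the loss of a ketene path, of the paths computed.

What separates the two saddle points, one question at a time? On how far the breaking bonds have come, the mean share of their change in bond order that the two breaking bonds have made at the transition state of the loss of a ketene path, 63%, and that at the transition state of the loss of carbon dioxide path, 60%, are about the same. On how evenly they have come, the synchronicity at the transition state of the loss of carbon dioxide path, 0.70, is smaller than that at the transition state of the loss of a ketene path, 0.92. As for the position along the path, the transition state is late in both paths. For the two product sides, the reaction energy in electronic energy between the separate, relaxed molecules of the two sides at ωB97M-V/def2-TZVP//B3LYP-D3(BJ)/def2-SVP in the gas phase on the loss of carbon dioxide path, -7.4 kcal/mol, is lower than that on the loss of a ketene path, 32.6 kcal/mol. For a second look at the same two barriers, the barrier in electronic energy above the reactant at its lowest located minimum at B3LYP-D3(BJ)/def2-SVP in the gas phase on the loss of a ketene path, 54.3 kcal/mol, is higher than that on the loss of carbon dioxide path, 38.3 kcal/mol.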